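Let us put the step on the board: `C1CC1[NH2+:3][BH3-:9].C1CC1[CH:7]=[O:5]>>C1CC1[NH:3][BH2:9].C1CC1[CH2:7][OH:5]`.

We start with the left-hand side and what sits on each reacting atom. N3 carries a cyclopropyl ring, H3 and B9, and it bears a formal plus charge. B9 bears the formal minus charge and carries H9 and two further hydrogens. In the other molecule, C7 carries a cyclopropyl ring and one hydrogen, and it is double-bonded to O5. Each ring has three carbons, and neither ring changes across the arrow.

Now we read across. H3-N3 breaks and H3-O5 forms, while B9-H9 breaks and H9-C7 forms. C7-O5 drops to a single bond. On the right-hand side, both formal charges are gone.

The step drawn here, read from left to right, is a transfer of two hydrogens from an amine borane to a carbonyl group.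

We have a saddle point for this step, and the minima on both sides, optimised at B3LYP-D3(BJ)/def2-SVP. Every other level here is a single point on those geometries. What do we want to ask of them? How high is the saddle point above the separated molecules? How far does that number differ from level to level? And where does the saddle point stand when we count from the complex of the two partners?

The level is B3LYP-D3(BJ)/def2-SVP in the gas phase, the energies are given in electronic energy and a barrier is counted from the separated molecules, unless something else is named.

We take the shifts in turn, before any barrier goes on the board. From B3LYP-D3(BJ)/def2-SVP to M06-2X/6-311+G(d,p)//B3LYP-D3(BJ)/def2-SVP the barrier, counted from the separated molecules, rises by 4.1 kcal/mol; both barriers are in electronic energy in the gas phase. Next, from B3LYP-D3(BJ)/def2-SVP to PBE0-D3(BJ)/def2-TZVP//B3LYP-D3(BJ)/def2-SVP the barrier, counted from the separated molecules, moves by 0.1 kcal/mol: the two values count as about the same; both barriers are in electronic energy in the gas phase.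

Now come the barriers themselves, beginning with the level of the geometry and keeping the order of the shifts. Level after level on the same structures (the saddle point and the minima on both sides, from B3LYP-D3(BJ)/def2-SVP), the barrier in electronic energy above the separated molecules in the gas phase reads 0.9 kcal/mol at B3LYP-D3(BJ)/def2-SVP, 5.0 kcal/mol at M06-2X/6-311+G(d,p) and 1.0 kcal/mol at PBE0-D3(BJ)/def2-TZVP.

Up to now we have counted from the separated molecules. Let us move our zero to the complex, where the two partners already touch. From there the calculation has a barrier that comes to 12.9 kcal/mol in electronic energy above the complex of the two partners at PBE0-D3(BJ)/def2-TZVP//B3LYP-D3(BJ)/def2-SVP in the gas phase.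

We write the matching entry for the level of the geometry on a fresh line of the board. Beside the earlier entries stands a barrier that comes to 14.9 kcal/mol in electronic energy above the complex of the two partners at B3LYP-D3(BJ)/def2-SVP in the gas phase. Counted from the complex of the two partners the barrier in electronic energy at B3LYP-D3(BJ)/def2-SVP in the gas phase is 14.0 kcal/mol higher than counted from the separated molecules. The depth of the complex is no sharp number here: in a double-zeta basis close partners borrow each other's basis functions, and that lowers both the complex and the transition state by a few kcal/mol against the separated molecules.

That leaves the two ends of the step. We write down a reaction energy of -18.0 kcal/mol in electronic energy between the separate, relaxed molecules of the two sides at B3LYP-D3(BJ)/def2-SVP in the gas phase. Beneath it stands a reaction energy of -22.3 kcal/mol in electronic energy between the separate, relaxed molecules of the two sides at M06-2X/6-311+G(d,p)//B3LYP-D3(BJ)/def2-SVP in the gas phase. The final entry is a reaction energy of -19.6 kcal/mol in electronic energy between the separate, relaxed molecules of the two sides at PBE0-D3(BJ)/def2-TZVP//B3LYP-D3(BJ)/def2-SVP in the gas phase.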